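`CCOC(=O)[C:8]1=[N:3][C@@H:1](C)[CH2:9]1>>CCOC(=O)[C:8](/[N:3]=[CH:1]\C)=[CH2:9]`

`C[C@@H:1]1[CH2:9][C:8](c2c(F)c(F)c(F)c(F)c2F)=[N:3]1>>C/[CH:1]=[N:3]\[C:8](c1c(F)c(F)c(F)c(F)c1F)=[CH2:9]`

Each of the two reactions drawn here, read from left to right, is a four-electron ring opening of a 1-azetine.

The two reactions differ at one position, the group on C8: an ethoxycarbonyl group in the ethoxycarbonyl member and a pentafluorophenyl group in the pentafluorophenyl member. In the ethoxycarbonyl member, C8 is bonded to a carbonyl carbon that also bears an ethoxy oxygen. In the pentafluorophenyl member, C8 is bonded to a six-membered carbon ring that carries five fluorine atoms. Each reactant contains a four-membered ring of one nitrogen and three carbons. This ring runs C8, N3, C1, C9 and back to C8: C8 and N3 share a double bond, C1 bears a methyl group and a hydrogen, and C9 is a methylene carbon. In both members C9-C1 breaks, and no new bond forms. C9-C8 rises to a double bond, N3-C1 rises to a double bond, and C8-N3 drops to a single bond. The varied group sits on C8, which is no end of the breaking bond but is bonded directly to C9, one of its two ends. Each product is an open chain, C9, C8, N3, C1, with the methyl group on C1 and the varied group still on C8.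

Both members' barriers are counted from the reactant at its lowest located minimum; which barrier is the lower is said only for gaps over 1.0 kcal/mol; the barriers are given at B3LYP-D3(BJ)/def2-SVP, in the gas phase, all of them; no structure is optimised anew for the other kind of energy: geometries and harmonic frequencies are those of B3LYP-D3(BJ)/def2-SVP; the free energies are for 298.15 K, each molecule taken as an ideal gas at 1 atm. In electronic energy the calculation gives 37.3 kcal/mol for the ethoxycarbonyl member and 38.8 kcal/mol for the pentafluorophenyl member: the ethoxycarbonyl member has the lower barrier, by 1.5 kcal/mol. The ethoxycarbonyl member's barrier stands at 35.8 kcal/mol and the pentafluorophenyl member's at 37.1 kcal/mol in free energy: the two lie 1.3 kcal/mol apart, and the ethoxycarbonyl member has the lower barrier. With the change of the kind of energy the ethoxycarbonyl member's barrier moves by -1.5 kcal/mol and the pentafluorophenyl member's by -1.7 kcal/mol; the pentafluorophenyl member's barrier less the ethoxycarbonyl member's makes a gap of +1.5 kcal/mol before the change and of +1.3 kcal/mol after, a move of 0.2 kcal/mol. Across 399 counted pairs of 336 reactions in this class, by size, the median move is 1.6 kcal/mol for a barrier and 0.3 kcal/mol for a gap, and eight gaps of ten move by 0.7 kcal/mol or less; of the 266 pairs whose gap is called in electronic energy, the order in free energy is the same in 251, the reverse in none and too close to call in 15; this pair is among those counted. Should a further pair of this class come up, the gap in free energy is estimated as the gap in electronic energy, plus or minus 0.7 kcal/mol in eight cases of ten; a single barrier is another matter: its median move, 1.6 kcal/mol, is at least twice the gap's, 0.3 kcal/mol; the 0.7 kcal/mol comes from the spread of the gaps' moves and says nothing of the error of the harmonic treatment. This pair's gap moves by 0.2 kcal/mol, within the allowance of 0.7 kcal/mol; the pair's order holds: the ethoxycarbonyl member has the lower barrier in electronic energy and in free energy.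

How often such an estimate holds was counted on some computed cases of the class; for further cases it may hold less often.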